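Every member of this series joins one common molecule, `C#[N+][CH2-]`, to an alkene that carries a varied group on one of its two carbons, and the cyanomethyl member stands for all of them as drawn: `[CH:5]#[N+:1][CH2-:9].N#CC[CH:8]=[CH2:6]>>N#CC[C@@H:8]1[CH2:9][N:1]=[CH:5][CH2:6]1`. In the common molecule, C5 is a terminal carbon triple-bonded to N1, and C9 is a methylene carbon on N1. N1 carries the formal positive charge and C9 the formal negative one. In the alkene, C6 is the methylene end and C8 is the carbon that bears the varied group. C5-C6 forms, C9-C8 forms, C6-C8 drops to a single bond, and N1-C5 drops to a double bond. The product `N#CC[C@H]1CC=NC1` holds a five-membered ring with one nitrogen atom and one carbon-nitrogen double bond.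

The varied group sits directly on C8 in every member, on a carbon that takes up a new bond, while C6 next to it carries hydrogens alone. The atom that links the group to C8 sorts the twelve partners. Three link through a methylene carbon: `C=CCC#N` with its cyano group, `C=CCC=C` with a terminal double bond and `C=CCc1ccccc1` with a phenyl ring. Two link through a ring carbon, `C=CC1CC1` from a three-membered ring and `C=CC1CCC1` from a four-membered ring. In `C=CC(F)(F)C(F)(F)F` the linking carbon bears two fluorines and a trifluoromethyl group, and in `C=CC(=O)NC` it is the carbonyl carbon of an amide group. Three partners link through oxygen: `C=CO[Si](C)(C)C`, where that oxygen is bonded to silicon, and `C=COC(C)=O` and `C=COC(=O)OC`, where it is bonded to a carbonyl carbon. In `C=CN(C)C(C)=O` the link is a nitrogen bearing a methyl and an acetyl group, and in `C=CB(OC)OC` it is a boron bearing two methoxy groups. Carbon thus links seven partners, oxygen three, nitrogen one and boron one.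

How high is the climb to the transition state, and which other quantity changes along with it from member to member? What follows is electronic energy at ωB97M-V/def2-TZVP on geometries from B3LYP-D3(BJ)/def2-SVP in the gas phase, with each barrier counted from the separated molecules, wherever nothing else is named. The lowest barriers in electronic energy above the separated molecules at ωB97M-V/def2-TZVP//B3LYP-D3(BJ)/def2-SVP in the gas phase in the series are about the same: 1.2 kcal/mol for the dimethoxyboryl member, 1.2 kcal/mol for the pentafluoroethyl member and 1.4 kcal/mol for the methylcarbamoyl member. The highest barriers in electronic energy above the separated molecules at ωB97M-V/def2-TZVP//B3LYP-D3(BJ)/def2-SVP in the gas phase in the series are about the same: 10.9 kcal/mol for the acetyl(methyl)amino member and 10.6 kcal/mol for the trimethylsiloxy member. Among the methylene-linked partners, the calculation assigns a 5.9 kcal/mol barrier in electronic energy above the separated molecules at ωB97M-V/def2-TZVP//B3LYP-D3(BJ)/def2-SVP in the gas phase for the cyanomethyl member. The other two methylene-linked partners come with an 8.1 kcal/mol barrier in electronic energy above the separated molecules at ωB97M-V/def2-TZVP//B3LYP-D3(BJ)/def2-SVP in the gas phase for the allyl member and an 8.7 kcal/mol barrier in electronic energy above the separated molecules at ωB97M-V/def2-TZVP//B3LYP-D3(BJ)/def2-SVP in the gas phase for the benzyl member. The cyclopropyl partner stands at an 8.8 kcal/mol barrier in electronic energy above the separated molecules at ωB97M-V/def2-TZVP//B3LYP-D3(BJ)/def2-SVP in the gas phase for the cyclopropyl member. The barrier in electronic energy above the separated molecules at ωB97M-V/def2-TZVP//B3LYP-D3(BJ)/def2-SVP in the gas phase for the cyclobutyl member, 7.8 kcal/mol, and that for the acetoxy member, 7.4 kcal/mol, are about the same. The methoxycarbonyloxy partner comes out with a 7.4 kcal/mol barrier in electronic energy above the separated molecules at ωB97M-V/def2-TZVP//B3LYP-D3(BJ)/def2-SVP in the gas phase for the methoxycarbonyloxy member.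

Now the energy of the whole step, from the separate molecules to the ring. The methylene-linked partners give a reaction energy of -76.9 kcal/mol in electronic energy between the separate, relaxed molecules of the two sides at ωB97M-V/def2-TZVP//B3LYP-D3(BJ)/def2-SVP in the gas phase for the cyanomethyl member, a reaction energy of -77.1 kcal/mol in electronic energy between the separate, relaxed molecules of the two sides at ωB97M-V/def2-TZVP//B3LYP-D3(BJ)/def2-SVP in the gas phase for the allyl member and a reaction energy of -77.0 kcal/mol in electronic energy between the separate, relaxed molecules of the two sides at ωB97M-V/def2-TZVP//B3LYP-D3(BJ)/def2-SVP in the gas phase for the benzyl member. The oxygen-linked partners give a reaction energy of -74.4 kcal/mol in electronic energy between the separate, relaxed molecules of the two sides at ωB97M-V/def2-TZVP//B3LYP-D3(BJ)/def2-SVP in the gas phase for the trimethylsiloxy member, a reaction energy of -78.0 kcal/mol in electronic energy between the separate, relaxed molecules of the two sides at ωB97M-V/def2-TZVP//B3LYP-D3(BJ)/def2-SVP in the gas phase for the acetoxy member and a reaction energy of -78.2 kcal/mol in electronic energy between the separate, relaxed molecules of the two sides at ωB97M-V/def2-TZVP//B3LYP-D3(BJ)/def2-SVP in the gas phase for the methoxycarbonyloxy member. The two ring-linked partners and the fluorinated one give a reaction energy of -75.7 kcal/mol in electronic energy between the separate, relaxed molecules of the two sides at ωB97M-V/def2-TZVP//B3LYP-D3(BJ)/def2-SVP in the gas phase for the cyclopropyl member, a reaction energy of -76.9 kcal/mol in electronic energy between the separate, relaxed molecules of the two sides at ωB97M-V/def2-TZVP//B3LYP-D3(BJ)/def2-SVP in the gas phase for the cyclobutyl member and a reaction energy of -79.4 kcal/mol in electronic energy between the separate, relaxed molecules of the two sides at ωB97M-V/def2-TZVP//B3LYP-D3(BJ)/def2-SVP in the gas phase for the pentafluoroethyl member. The remaining three give a reaction energy of -71.5 kcal/mol in electronic energy between the separate, relaxed molecules of the two sides at ωB97M-V/def2-TZVP//B3LYP-D3(BJ)/def2-SVP in the gas phase for the acetyl(methyl)amino member, a reaction energy of -75.3 kcal/mol in electronic energy between the separate, relaxed molecules of the two sides at ωB97M-V/def2-TZVP//B3LYP-D3(BJ)/def2-SVP in the gas phase for the dimethoxyboryl member and a reaction energy of -76.7 kcal/mol in electronic energy between the separate, relaxed molecules of the two sides at ωB97M-V/def2-TZVP//B3LYP-D3(BJ)/def2-SVP in the gas phase for the methylcarbamoyl member. Does the reaction energy go along with the barrier here?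

Among the twelve members, in thirty of the forty pairs that differ in both, the lower barrier in electronic energy above the separated molecules at ωB97M-V/def2-TZVP//B3LYP-D3(BJ)/def2-SVP in the gas phase goes with the lower reaction energy between the separate, relaxed molecules of the two sides, in the other ten with the higher; in eleven further pairs the barrier differs though the reaction energy does not.

Next come the two new bonds; by bond order is meant the Wiberg bond order in the IAO basis, at B3LYP-D3(BJ)/def2-SVP. The transition state is early in all twelve members. How far has C9-C8 come at that point? In rising order of the share of its change in bond order that C9-C8 has made at the transition state: the dimethoxyboryl member, 15%, and the methylcarbamoyl member, 18%, and the pentafluoroethyl member, 18%, about the same; the cyanomethyl member, 24%, and the cyclobutyl member, 24%, and the acetoxy member, 25%, and the allyl member, 25%, and the benzyl member, 25%, and the cyclopropyl member, 25%, and the methoxycarbonyloxy member, 25%, and the acetyl(methyl)amino member, 26%, and the trimethylsiloxy member, 28%, about the same. Turning to the other new bond in three of the partners, C5-C6 has made 24% of its change in bond order at the transition state of the dimethoxyboryl member, C5-C6 has made 24% of its change in bond order at the transition state of the pentafluoroethyl member and C5-C6 has made 28% of its change in bond order at the transition state of the methylcarbamoyl member.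

How long is C9-C8 at the transition state in each member? The methylene-linked partners show C9-C8 at 2.53 Å at the transition state of the cyanomethyl member, C9-C8 at 2.47 Å at the transition state of the allyl member and C9-C8 at 2.47 Å at the transition state of the benzyl member. The ring-linked partners and the fluorinated one show C9-C8 at 2.47 Å at the transition state of the cyclopropyl member, C9-C8 at 2.49 Å at the transition state of the cyclobutyl member and C9-C8 at 2.60 Å at the transition state of the pentafluoroethyl member. The two partners with an oxygen bonded to a carbonyl carbon show C9-C8 at 2.45 Å at the transition state of the acetoxy member and C9-C8 at 2.45 Å at the transition state of the methoxycarbonyloxy member. The nitrogen-linked, boron-linked and amide partners show C9-C8 at 2.51 Å at the transition state of the acetyl(methyl)amino member, C9-C8 at 2.68 Å at the transition state of the dimethoxyboryl member and C9-C8 at 2.68 Å at the transition state of the methylcarbamoyl member. C5-C6 at the transition state of the trimethylsiloxy member, 2.39 Å, and C9-C8, 2.38 Å, are about the same, and at the transition state of the trimethylsiloxy member, C9-C8 and C5-C6 are about equally far along. Does the C9-C8 distance at the transition state go along with the barrier here?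

Among the twelve members, in forty of the forty-five pairs that differ in both, the lower barrier in electronic energy above the separated molecules at ωB97M-V/def2-TZVP//B3LYP-D3(BJ)/def2-SVP in the gas phase goes with the longer C9-C8 distance at the transition state, in the other five with the shorter; in six further pairs the barrier differs though that distance does not.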